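`C[C:1](=O)[O:4]/[CH:6]=[N:9]/c1cccc(C(F)(F)F)c1>>C[C:1](=O)[N:9](c1cccc(C(F)(F)F)c1)[CH:6]=[O:4]`

`C[C:1](=O)[O:4]/[CH:6]=[N:9]/c1ccccc1>>C[C:1](=O)[N:9](c1ccccc1)[CH:6]=[O:4]`

Taken from left to right as drawn, the one reaction is a Mumm rearrangement and so is the other.

Both reactions have one molecule on the left-hand side and one on the right-hand side, made of the same atoms, and the bond changes are the same in the 3-(trifluoromethyl)phenyl member and the phenyl member. On the left-hand side of each, an acetyl carbon, C1, is bonded to O4, O4 is bonded to C6, and C6, which carries one hydrogen, is doubly bonded to N9, the nitrogen that bears the aryl ring. On the right-hand side, N9 carries three groups: the aryl ring, the acetyl group through C1, and a formyl group through C6, whose oxygen is O4. The new bond is N9-C1, and O4-C1 is lost. C6-O4 rises to a double bond and C6-N9 drops to a single bond. The one group that is changed is the aryl ring, and it stands on N9, an atom whose bonds change, on both sides of both reactions. In the phenyl member it is a plain phenyl ring. In the 3-(trifluoromethyl)phenyl member it carries a trifluoromethyl group at the meta position, two ring bonds from the carbon attached to N9, and that group stands on no atom whose bonds change.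

Either member's reaction energy is a difference between the reactant and the product, each at its lowest located minimum: right-hand side less left-hand side; lower means more negative or less positive, and a lower member is named only where the two differ by more than 1.0 kcal/mol; reactants and products keep their gas-phase structures, and the solvent model is applied to these in a single-point calculation; the reaction energies compared are electronic ones, from the single level B3LYP-D3(BJ)/def2-SVP.

For the reaction energy in the gas phase the calculation returns -12.8 kcal/mol for the 3-(trifluoromethyl)phenyl member and -17.5 kcal/mol for the phenyl member, so that the phenyl member lies 4.7 kcal/mol lower.

Taken in a conductor-like polarizable continuum model of toluene, the reaction energy is -13.7 kcal/mol in the 3-(trifluoromethyl)phenyl member's case and -18.5 kcal/mol in the phenyl member's; the difference comes to 4.8 kcal/mol, and the lower value belongs to the phenyl member.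

The difference, the phenyl member's reaction energy less the 3-(trifluoromethyl)phenyl member's, is itself a reaction energy: that of a formal exchange, the phenyl member's reaction run forwards and the 3-(trifluoromethyl)phenyl member's run backwards.

The step from the gas phase to the conductor-like model of toluene changes the reaction energy of the 3-(trifluoromethyl)phenyl member by -0.9 kcal/mol and that of the phenyl member by -1.0 kcal/mol; that takes the difference from -4.7 kcal/mol to -4.8 kcal/mol: a change of 0.1 kcal/mol.

From 109 reactions of this class 136 pairs were formed and counted: the median shift of a reaction energy is 0.5 kcal/mol in size, the median change of a difference 0.3 kcal/mol; eight in ten differences change by 0.6 kcal/mol or less; a lower member can be named in the gas phase in 96 pairs: in the conductor-like model of toluene the same member is lower in 93, the other in none, and the call is too close in 3; this pair is part of that count.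

Given a further pair from this class, the difference in the gas phase is kept as the estimate in the conductor-like model of toluene, with 0.6 kcal/mol either way covering eight cases out of ten; in 93 of the 96 ranked pairs the lower member stays the same; for a single reaction energy the median shift is 0.5 kcal/mol, above the difference's 0.3 kcal/mol yet under two times that; whether the continuum model is right in itself, these counts do not say.

This pair: a change of 0.1 kcal/mol in the difference, within the 0.6 kcal/mol that covers eight pairs in ten; in the gas phase as in the conductor-like model of toluene, the lower reaction energy belongs to the phenyl member.

How often such an estimate holds was counted on some computed cases of the class; for further cases it may hold less often.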